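Notes to self on the insertion step `[H]/[C-:6]=[N+:9](\C)C=O.C[CH3:3]>>C[N:9](C=O)[CH2:6][CH2:3]C`. Bonds on the list: C6-H3 forms, C6-C3 forms, C3-H3 breaks. That, with C6-N9 dropping from a double to a single bond and both formal charges vanishing, is the whole bookkeeping as far as the drawing goes.

The structures. One partner is `[H]/[C-:6]=[N+:9](\C)C=O`: C6 carries one hydrogen and a formal negative charge, and it is double-bonded to N9, which carries the formal positive charge, a methyl group and the formyl group. The other partner is ethane, `C[CH3:3]`, where C3 is a methyl carbon and H3 is a hydrogen on it. In the product `C[N:9](C=O)[CH2:6][CH2:3]C` the atom C6 sits between H3 and C3, so C6 has gone into what used to be a carbon-hydrogen bond of ethane. N9 is drawn neutral there, with a single bond to C6. The three reacting atoms C6, H3 and C3 make a ring of three atoms at the transition state.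

Questions to carry along the path. Where in the stretch of bond changes does the transition state lie? How high is it? Where do H3 and C3 stand relative to C6 near the start and near the end of that stretch? Does the path have one stage or several?

Conventions, so I do not mix things up when I reread this: bond orders are Wiberg bond orders in the IAO basis. Also, unless something else is named, an energy here is an electronic energy at B3LYP-D3(BJ)/def2-SVP in the gas phase, and a barrier is counted from the complex of the two partners.

Start at the reactant end and look at the triangle C6, H3, C3, in particular at which ethane atom is closer to C6. The calculation gives that at 3% of the stretch of the path in which the bonds change the electronic energy at B3LYP-D3(BJ)/def2-SVP in the gas phase is 2.2 kcal/mol above the complex of the two partners, with C6-H3 at 1.98 Å (bond order 0.07), C6-C3 at 2.84 Å (0.06), C3-H3 at 1.11 Å (0.89).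

Next thing to look for is the top of the path. On its location, the calculation gives that the transition state comes at 64% of the stretch of the path in which the bonds change, and judged by how far the bond changes have come, the transition state is central. The triangle there is worth writing down too: at 64% of the stretch of the path in which the bonds change the electronic energy at B3LYP-D3(BJ)/def2-SVP in the gas phase is 15.1 kcal/mol above the complex of the two partners, with C6-H3 at 1.22 Å (bond order 0.60), C6-C3 at 2.29 Å (0.51), C3-H3 at 1.38 Å (0.34).

For each bond I also want the place where its change is at the midpoint. According to the calculation, C3-H3 reaches half of its change at 59% of the stretch of the path in which the bonds change, C6-H3 reaches half of its change at 60% of that stretch, and C6-C3 reaches half of its change at 64% of that stretch.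

On the number of stages, the path runs in one stage.

How high, then? For the climb the calculation gives a barrier of 15.1 kcal/mol in electronic energy above the complex of the two partners at B3LYP-D3(BJ)/def2-SVP in the gas phase. On the same geometries the second method gives a barrier of 22.1 kcal/mol in electronic energy above the complex of the two partners at ωB97M-V/def2-TZVP//B3LYP-D3(BJ)/def2-SVP in the gas phase.

Last, go past the top and check the same three distances again, with an eye on where H3 now sits and on how much separation is left between C6 and C3. The calculation gives that at 77% of the stretch of the path in which the bonds change the electronic energy at B3LYP-D3(BJ)/def2-SVP in the gas phase is 7.3 kcal/mol above the complex of the two partners, with C6-H3 at 1.11 Å (bond order 0.86), C6-C3 at 2.25 Å (0.72), C3-H3 at 1.74 Å (0.09).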